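Which step, on the way from the drawn structures to the final figures, does most to move the two reactions below apart? Drawn with labels, they are `C=[C:9]([N:10](C)N)[CH:8](C)[C:11]#N>>C=[C:9]=[CH:8]C.C[N:10](N)[C:11]#N` and `[H]/N=C(\C[CH:2](C)C)[C:7](=O)[OH:6]>>[H]/N=C1\C[C:2](C)(C)[C:7]1=O.[OH2:6]`, the first reaction and the second reaction in that order. The answer starts from the drawings, with the atoms that change partners.

The first reaction starts from an open chain with a terminal double bond. That double bond joins a methylene end to C9, and C9 also carries N10 and C8. N10 bears a methyl group and an amino group. C8 bears one hydrogen, a methyl group and the cyano group, whose carbon is C11. Read forward from these atoms, the cyano group has to change its partner. C8-C11 breaks and N10-C11 forms, and the cyano group passes from carbon to nitrogen. N10-C9 breaks, and the nitrogen leaves the carbon chain with the cyano group on it. C8-C9 rises to a double bond. The reacting atoms C8, C9, N10 and C11 form a ring of four atoms at the transition state. What stands at the end and was absent at the start is an allene: the methylene end, C9 and C8 are joined by two adjacent double bonds, with the methyl group still on C8. Beside it stands a cyanamide, in which N10 carries the methyl group, the amino group and the cyano group. The hydrogens of the first reaction sit on the methylene end, on C8, on the two methyl groups and on the amino group, and each stays on its atom in the drawing.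

The level is ωB97M-V/def2-TZVP on geometries from B3LYP-D3(BJ)/def2-SVP in the gas phase throughout; each barrier is counted from the minimum at the reactant end of the path. Zero-point and thermal terms come from a frequency calculation at B3LYP-D3(BJ)/def2-SVP, at 298.15 K. From electronic energy to free energy, the first reaction's barrier in kcal/mol reads 88.8 (electronic energy), 85.3 (zero-point energy added), 85.4 (enthalpy), 85.2 (free energy, harmonic, 1 atm), 85.1 (free energy, low modes after Grimme, 1 M).

The second reaction also starts from an open chain, this one with a carboxylic acid group at one end. C7 is the acid carbon: it bears the carbonyl oxygen and the hydroxyl oxygen O6. Next to C7 stands a carbon with an imine group, and that carbon is joined through a methylene group to C2. C2 bears two methyl groups and one hydrogen, H2. Read forward from these atoms, C2-H2 breaks and C7-O6 breaks: the acid group gives up its hydroxyl oxygen, and the branching carbon gives up its hydrogen. C2-C7 forms and O6-H2 forms. The new carbon-carbon bond closes a ring of four carbons: C2, C7, the imine carbon and the methylene carbon. C7 keeps its carbonyl oxygen and stands in the ring as a ketone carbon beside the imine carbon, and C2 ends with its two methyl groups and no hydrogen. O6 and H2 end as a molecule of water. Separately from that drawn ring, the reacting atoms C2, H2, O6 and C7 form a ring of four atoms at the transition state. The other hydrogens of the second reaction sit on the imine nitrogen, on the methylene group, on the two methyl groups and on O6, and each stays on its atom in the drawing.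

For the second reaction, in kcal/mol: 89.6 in electronic energy, 83.8 with zero-point energy, 83.8 as an enthalpy, 85.0 as a free energy (harmonic, 1 atm), 84.2 as a free energy (low modes after Grimme, 1 M).

A move of the standard state from 1 atm to 1 M changes neither free-energy barrier: one species goes in and one saddle point comes out in each reaction. Apart from the standard state, the last step moves the first reaction's barrier by -0.1 and the second's by -0.8 kcal/mol: the low modes' treatment after Grimme.

Back at the drawings, both reactions start from an open chain, and in both a ring of four reacting atoms stands at the transition state. In the first reaction a cyano group changes its partner, and the carbon chain ends with a new double bond and no ring. In the second reaction a carbon-carbon bond closes a ring, and a hydroxyl oxygen leaves with a hydrogen that came from a carbon. The changing bonds of the first reaction join carbon to carbon and carbon to nitrogen. Those of the second reaction join carbon to carbon, carbon to oxygen, carbon to hydrogen and oxygen to hydrogen. The drawings part in much else too: the second reaction holds oxygen and the first holds none, and their groups differ from end to end. Set side by side, one or more of the bonds that form or break in the second reaction end at a hydrogen atom, in the first reaction none does; both start from one molecule and end as more than one; the two are paired because their electronic barriers lie within 5.0 kcal/mol, their heavy atoms within three, they share no molecule and are not of one class. In electronic energy and in free energy (low modes after Grimme, 1 M) alike the two barriers lie within 1.0 kcal/mol of each other. Zero-point energy gives +2.3, the step to enthalpy +0.1, the step to free energy -1.4 and the last step +0.7 kcal/mol to the first reaction's barrier less the second's: in sum +1.7 kcal/mol, from -0.8 kcal/mol in electronic energy to +0.9 kcal/mol in free energy (low modes after Grimme, 1 M); a plus raises the first reaction's barrier against the second's. No other step moves the gap as far as zero-point energy does; among pairs of this kind (a hydrogen at the changing bonds in one reaction alone; both from one molecule to more than one) chosen as this one is, computed alike, in which one step leads at all, it is that step in 81 of every 100; zero-point energy and the step to free energy pull against each other. Adding zero-point energy moves the second reaction's barrier by -5.8 and the first reaction's by -3.5 kcal/mol: the second reaction's step is the lower.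

C2-H2 is the one bond to hydrogen on C2, the carbon that bears the two methyl groups in the chain of the second reaction. Counted off the drawings, the first reaction has eleven bonds to hydrogen at its start and the second eleven. Above 2,500 cm-1 the first reaction has eleven modes in the reactant and eleven at the saddle point, the second eleven and ten; in both the first count equals the number of bonds to hydrogen atoms; in the second reaction one bond to hydrogen breaks, C2-H2, and one such mode is missing at the saddle point; in the first reaction none breaks and none is missing. Of the two zero-point steps the modes above 2,500 cm-1 give -0.2 in the first reaction and -4.5 kcal/mol in the second, the lower in the second reaction; all other modes together give -3.3 in the first and -1.3 kcal/mol in the second. In this pair, as in 82 of 100 of its kind, the lower zero-point step is that of the reaction with a hydrogen among the atoms whose bonds form or break; here every pair of the kind is counted, whichever step leads, and only the two zero-point steps are compared. The modes above 2,500 cm-1 are the stretches of the bonds to hydrogen; in the second reaction the hydrogen whose bond breaks has no such stretch at the saddle point, and that stretch's zero-point energy comes off the barrier; all other modes together close again 2.0 kcal/mol of the gap of 4.3 kcal/mol that the modes above 2,500 cm-1 put between the two zero-point steps.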